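Take `CC(C)=[C:2]=[O:4].CS[CH:3]=[C:5]=O>>CS[C@H:3]1[C:2](=C(C)C)[O:4][C:5]1=O`: C3-C2 and C5-O4 are the new bonds, and C3-C5 and C2-O4 each drop to a single bond. No atom leaves and no by-product comes off, so everything in the two starting molecules ends up in one product.

Both starting materials are ketenes. In `CC(C)=[C:2]=[O:4]`, dimethylketene, C2 is the central carbon. It is double-bonded to O4 on one side and to the carbon bearing the two methyl groups on the other. In `CS[CH:3]=[C:5]=O`, C5 is the central carbon, with an oxygen of its own, and C3 is the carbon at the other end, carrying one hydrogen and the methylthio group through its sulfur.

Now follow the atoms. C3 of the sulfur-bearing ketene joins C2 of dimethylketene, and O4 of dimethylketene joins C5 of the sulfur-bearing ketene. Dimethylketene therefore reacts through its carbon-oxygen double bond, and the sulfur-bearing ketene through its carbon-carbon double bond. Each ketene brings two ring atoms to the product: C2 and O4 from one, C3 and C5 from the other.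

Walk around `CS[C@@H:3]1[C:5](=O)[O:4][C:2]1=C(C)C` and the path runs from C3 to C2, on to O4, on to C5 and back to C3, which closes a four-membered ring. O4 is the ring oxygen and C5 keeps its own oxygen as a carbonyl, so the ring is a lactone, and C5-O4 is its ester link. C2 keeps its double bond to the carbon with the two methyl groups, and that double bond now stands outside the ring. C3 carries the hydrogen and the methylthio group and is the one stereocentre of the product.

That is the whole change as drawn. How high is the barrier for bringing these two ketenes to this ring?

Energies are electronic, at B3LYP-D3(BJ)/def2-SVP; the barrier is counted from the complex of the two partners; each number in a solvent rests on single points at the gas-phase geometries and is set against the gas phase; 0.5 kcal/mol or less counts as about the same. The calculation gives a barrier of 24.5 kcal/mol in the gas phase. Acetonitrile lowers the barrier by 0.9 kcal/mol in the conductor-like model and lowers it by 1.1 kcal/mol in SMD. Toluene lowers the barrier by 0.5 kcal/mol in the conductor-like model and lowers it by 0.7 kcal/mol in SMD: the first counts as about the same as in the gas phase. Acetonitrile and toluene leave the barrier about where the other does, 0.4 kcal/mol apart, both in the conductor-like model. By charge is meant the IAO charge. The labelled atoms are the central carbon C2 and the oxygen O4 of dimethylketene, and the sulfur-bearing carbon C3 and the central carbon C5 of the other ketene; C3-C2 and C5-O4 are the new bonds, and C3-C5 and C2-O4 each drop to a single bond. The labelled atoms bear about as much charge, whatever its sign, at the transition state as at the reactant end of the path. Of every 100 steps computed alike whose labelled atoms bear about as much charge, signs aside, at the transition state, acetonitrile in the conductor-like model lowers the barrier in 51, leaves it about the same in 33 and raises it in 16: this step is one of the 51 with the lower barrier; in SMD acetonitrile lowers this step's barrier.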